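The bonds to be made and broken carry their atom labels in the reaction as drawn: `C/[N+:5]([CH2-:1])=[CH:3]\C#N.FC(F)(F)[C:9]#[CH:8]>>C[N:5]1[CH2:1][C:9](C(F)(F)F)=[CH:8][C@H:3]1C#N`. The step drawn here, read from left to right, is a 1,3-dipolar cycloaddition of an azomethine ylide to an alkyne.

Two bonds are new on the product side, C3-C8 and C1-C9. No pair of atoms bonded on the left stands unbonded on the right; what is gone is multiple bonding. The carbon-nitrogen double bond of the ylide `[CH2-:1]/[N+:5](C)=[CH:3]/C#N` is a single bond in the product, and C8-C9, a triple bond in the alkyne `[CH:8]#[C:9]C(F)(F)F`, is a double bond there. The reacting part of the ylide is a chain of three atoms, C1, N5 and C3. C1 is a methylene end with the formal negative charge, N5 carries the formal positive charge and a methyl group, and C3 bears one hydrogen and the cyano group. In the alkyne, C8 is the terminal carbon with its hydrogen, and C9 bears the trifluoromethyl group. The product `C[N:5]1[CH2:1][C:9](C(F)(F)F)=[CH:8][C@H:3]1C#N` is a five-membered ring with no formal charge on any atom. Its ring runs N5, C1, C9, C8, C3. C3, with its cyano group, is drawn as a stereocentre of one configuration.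

A reaction energy is the difference between the separate, relaxed molecules of the two sides; one set of geometries, optimised at B3LYP-D3(BJ)/def2-SVP, serves both levels; electronic energies in the gas phase are used throughout. From B3LYP-D3(BJ)/def2-SVP to B3LYP-D3(BJ)/def2-TZVP this step's reaction energy goes from -79.6 kcal/mol to -72.5 kcal/mol; the shift is +7.1 kcal/mol. Among the 482 steps counted for this class, the shift has its median at +7.2 kcal/mol; +5.8 kcal/mol to +8.2 kcal/mol holds eight of ten; this step, one of those counted, lies inside that span. As to a further step of the class, add 7.2 kcal/mol to the value at B3LYP-D3(BJ)/def2-SVP, and the result estimates its reaction energy at B3LYP-D3(BJ)/def2-TZVP, usually to within 1.4 kcal/mol, as far as that span reaches from the median; the margin is on the shift between the two levels alone, not on how accurate either level is. Applied to this step, the rule turns -79.6 kcal/mol into -72.4 kcal/mol (plus 7.2 kcal/mol); at B3LYP-D3(BJ)/def2-TZVP the calculation gives -72.5 kcal/mol; 0.1 kcal/mol apart, inside the margin.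

How often such an estimate holds was counted on some computed cases of the class; for further cases it may hold less often.

On the same geometries the more reliable ωB97M-V/def2-TZVP gives this step a reaction energy of -83.9 kcal/mol.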